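`C/[N+:2]([CH2-:6])=[CH:3]\C#N.FC(F)(F)[C:7]#[CH:9]>>C[N:2]1[CH2:6][C:7](C(F)(F)F)=[CH:9][C@H:3]1C#N`

`C/[N+:2]([CH2-:6])=[CH:3]\C#N.CC[C:7]#[CH:9]>>CC[C:7]1=[CH:9][C@@H:3](C#N)[N:2](C)[CH2:6]1`

The two reactions shown share their class: either one, taken from left to right as drawn, is a 1,3-dipolar cycloaddition of an azomethine ylide to an alkyne.

The single change between the two structures is the group on C7: the trifluoromethyl member carries a trifluoromethyl group there, the ethyl member an ethyl group. The left-hand side of each reaction holds two separate molecules. One is the azomethine ylide, with a negative formal charge on the methylene carbon C6, a positive formal charge on N2, a methyl group on N2 and a cyano group on C3. The other is the alkyne, whose triple bond joins C7 to C9, which bears a hydrogen. The right-hand side of each reaction is one uncharged molecule with a five-membered ring. That ring runs from N2 through C6, C7, C9 and C3 back to N2. Two bonds are new in both members: C3-C9 and C6-C7. The triple bond between C7 and C9 is gone, and a double bond joins these atoms on the right-hand side. The double bond between N2 and C3 is gone too, and a single bond joins them. In both members the changed group sits directly on C7, an atom whose bonds change: on the left-hand side on an alkyne carbon, on the right-hand side on a ring carbon.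

Right-hand side less left-hand side, taken between the separate, relaxed molecules of the two sides: that is either member's reaction energy; the same structures, those optimised in the gas phase, are used in both media; which member has the lower, that is the more negative, reaction energy is said only for differences above 1.0 kcal/mol; what is compared throughout is the electronic reaction energy at B3LYP-D3(BJ)/def2-SVP.

In the gas phase, -79.6 kcal/mol is computed as the reaction energy of the trifluoromethyl member, -73.1 kcal/mol as that of the ethyl member; the trifluoromethyl member's reaction energy is the lower of the two, by 6.5 kcal/mol.

The trifluoromethyl member's reaction energy in a conductor-like polarizable continuum model of toluene amounts to -77.0 kcal/mol, the ethyl member's to -69.9 kcal/mol: the trifluoromethyl member is lower in reaction energy by 7.1 kcal/mol.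

The difference, the ethyl member's reaction energy less the trifluoromethyl member's, is itself a reaction energy: that of a formal exchange, the ethyl member's reaction run forwards and the trifluoromethyl member's run backwards.

The trifluoromethyl member's reaction energy shifts by +2.6 kcal/mol between the gas phase and the conductor-like model of toluene; the ethyl member's shifts by +3.2 kcal/mol; the difference was +6.5 kcal/mol and becomes +7.1 kcal/mol: a change of 0.6 kcal/mol.

The count for this class covers 545 pairs built from 374 reactions: one reaction energy shifts by 2.3 kcal/mol and a pair's difference by 0.4 kcal/mol (median sizes); in eight pairs out of ten the difference changes by 0.8 kcal/mol at most; ranking is possible in the gas phase for 468 pairs: in the conductor-like model of toluene the ranking comes out the same in 462, opposite in none, too close to call in 6; that count includes this pair.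

For a pair of the class that was not counted, estimate the difference in the conductor-like model of toluene by the one in the gas phase; eight times out of ten the two lie within 0.8 kcal/mol; of the 468 ranked pairs the ranking survives in 462; for a single reaction energy the median shift is 2.3 kcal/mol, two times the difference's 0.4 kcal/mol or more; the accuracy of the continuum model is not what these counts test.

Held against that rule, this pair's difference changes by 0.6 kcal/mol, within the rule's 0.8 kcal/mol; in the gas phase as in the conductor-like model of toluene, the lower reaction energy belongs to the trifluoromethyl member.

How often such an estimate holds was counted on some computed cases of the class; for further cases it may hold less often.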